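Which number do I quote as the barrier of this step, when one saddle point can give several?

Let us begin with the drawing, `CO[C:2](C(=[OH+])/[CH:6]=[CH:4]/c1ccccc1)=[CH2:9]>>CO[C+:2]1C(O)=[CH:6][C@@H:4](c2ccccc2)[CH2:9]1`, and read it atom by atom. C2 carries the methoxy group and is joined by a double bond to C9, a methylene end with two hydrogens. C4 carries the phenyl group and one hydrogen, and its double-bond partner is C6, which also has one hydrogen. Between C2 and C6 stands a carbon whose oxygen bears a hydrogen and the formal positive charge. The two ends of this chain are C9 and C4, and C9-C4 forms as the new bond. C9-C2 drops to a single bond, and C6-C4 drops to a single bond, as does the carbon-oxygen double bond of the protonated carbonyl group. The product as drawn holds a five-membered ring. In it the formal positive charge stands on C2, and the carbon with the hydroxyl group has a double bond to C6.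

As drawn, from left to right, this step is a Nazarov cyclisation.

Three things are open now. How high is the saddle point above the reactant? How far does that number move when the same structures go to other levels of theory? And where does the step lead?

A barrier becomes a number once its way of counting is named. Throughout this answer, barriers are counted from the reactant at its lowest located minimum; unless something else is named they are given in electronic energy, in the gas phase, at ωB97M-V/def2-TZVP//B3LYP-D3(BJ)/def2-SVP.

For the step above, the calculation finds a barrier in electronic energy above the reactant at its lowest located minimum at ωB97M-V/def2-TZVP//B3LYP-D3(BJ)/def2-SVP in the gas phase that comes to 17.1 kcal/mol.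

Now let us keep the structures as they are and vary one thing, the level of theory. Keeping the structures of the saddle point and of the minima on both sides as B3LYP-D3(BJ)/def2-SVP gave them, the barrier in electronic energy above the reactant at its lowest located minimum in the gas phase is 19.0 kcal/mol at B3LYP-D3(BJ)/def2-SVP, 20.1 kcal/mol at B3LYP/6-31G(d), 18.6 kcal/mol at M06-2X/def2-TZVP, 18.3 kcal/mol at ωB97X-D/def2-SVP and 17.1 kcal/mol at ωB97M-V/def2-TZVP.

Each of these figures can also be read against the level that supplied the geometries. For the first comparison, in electronic energy in the gas phase, the change from B3LYP-D3(BJ)/def2-SVP to B3LYP/6-31G(d)//B3LYP-D3(BJ)/def2-SVP raises the barrier, counted from the reactant at its lowest located minimum, by 1.1 kcal/mol. For the second, in electronic energy in the gas phase, the change from B3LYP-D3(BJ)/def2-SVP to M06-2X/def2-TZVP//B3LYP-D3(BJ)/def2-SVP moves the barrier, counted from the reactant at its lowest located minimum, by 0.4 kcal/mol, which counts as about the same. For the third, in electronic energy in the gas phase, the change from B3LYP-D3(BJ)/def2-SVP to ωB97X-D/def2-SVP//B3LYP-D3(BJ)/def2-SVP moves the barrier, counted from the reactant at its lowest located minimum, by 0.7 kcal/mol, which counts as about the same.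

That leaves the far end of the path, the product with its new ring.

The step shows a -13.6 kcal/mol reaction energy in electronic energy between the minima at the two ends of the path at B3LYP-D3(BJ)/def2-SVP in the gas phase.

The calculation also finds a -20.1 kcal/mol reaction energy in electronic energy between the minima at the two ends of the path at ωB97M-V/def2-TZVP//B3LYP-D3(BJ)/def2-SVP in the gas phase.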